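The ring of atoms in which the bonds change holds five atoms, three nitrogens and two carbons, and the reaction as drawn is `C/[N:1]=[N+:6](\C)[N-:7]C.FC(F)(F)[C:8]#[CH:9]>>C[N:1]1[N:6](C)[N:7](C)[C:8](C(F)(F)F)=[CH:9]1`.

As drawn, from left to right, this step is a 1,3-dipolar cycloaddition of an azimine to an alkyne.

The azimine, `C/[N:1]=[N+:6](\C)[N-:7]C`, is an open chain of three nitrogen atoms, and each of them bears one methyl group. N1 is joined to N6 by a double bond. N6 carries a formal positive charge, and N7, the other end of the chain, carries a formal negative charge. Both ends of the chain bear the same substituent, a methyl group. The alkyne, `[CH:9]#[C:8]C(F)(F)F`, is a terminal one, with its two ends differently substituted: C8 bears the trifluoromethyl group and C9 bears a hydrogen atom. C8 and C9 are joined by a triple bond. The product, `C[N:1]1[CH:9]=[C:8](C(F)(F)F)[N:7](C)[N:6]1C`, is a single uncharged molecule, a five-membered ring in which the three nitrogen atoms stand in a row. Two bonds are new on the product side. N1-C9 forms at the hydrogen-bearing end of the alkyne, and N7-C8 forms at the end that bears the trifluoromethyl group. No bond of the drawing is gone entirely. N1-N6 drops to a single bond, and C9-C8, triple in the alkyne, is a double bond in the ring. The formal charges on N6 and N7 are gone on the product side.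

The two reaction energies told here are taken between the separate, relaxed molecules of the two sides, as the product side's energy less the reactant side's; the level is B3LYP-D3(BJ)/def2-SVP in the gas phase, for geometries and harmonic frequencies too; in this class two molecules become one; free energies are for ideal gases at 298.15 K, each species at 1 atm. This step's reaction energy: -61.2 kcal/mol in electronic energy, -44.8 kcal/mol in free energy; the correction is +16.4 kcal/mol. Two molecules end as one, so free motion has turned into vibration: the entropy term alone comes to +13.3 kcal/mol; the remaining +3.1 kcal/mol of the correction comes from zero-point energy and thermal enthalpy. Whatever the class, over 22,021 computed steps in which two molecules become one, the largest with 28 non-hydrogen atoms, the correction has a median of +18.1 kcal/mol, and four in five lie between +16.1 kcal/mol and +19.7 kcal/mol; for a similar step of a class not counted here: add 18.1 kcal/mol to its electronic reaction energy; margin 2.0 kcal/mol. That margin comes from the classes counted, most of them cycloadditions, and does not hold for every class: many steps that join two molecules add only about 15 kcal/mol. Set apart as this class, 413 counted steps show a median correction of +17.3 kcal/mol, with +15.5 kcal/mol to +18.9 kcal/mol for four in five; this step's own correction lies inside that range. With the class known, add 17.3 kcal/mol to a further step's electronic reaction energy to get the one in free energy, with a margin of 1.8 kcal/mol, that range's farthest reach from its median; both margins are on the correction between the two kinds of energy, neither on the level's own error. For this step the count of molecules alone leads to -43.1 kcal/mol, the calculation to -44.8 kcal/mol: a gap of 1.7 kcal/mol, inside the count's margin of 2.0 kcal/mol. The class's rule, worked likewise: -61.2 kcal/mol plus 17.3 kcal/mol gives -43.9 kcal/mol, 0.9 kcal/mol from the computed -44.8 kcal/mol, inside the class's margin of 1.8 kcal/mol; here the class's rule comes nearer.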